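Student: How high is the barrier when `O=C(O)OO` and `C=CC` swap an oxygen for a hydrogen, and what does the saddle point look like?

A useful way in is a forecast made from the structures alone. The forecaster could see the two reactants, `O=[C:2](O)[O:6]O` and `C=[CH:7]C`, the two products, `C=[C:7](C)[O:6]O` and `O=[CH:2]O`, and the list of bonds that change. It saw no energy, no length and no bond order from the calculation.

Let us read the drawings ourselves. In the reactants O6 is bonded to C2 and carries the rest of the peroxy group, and H7 sits on C7, the middle carbon of the alkene, which also bears the methyl group. In the products O6 is bonded to C7 and the former H7 to C2. So C7-O6 forms, H7-C2 forms, C7-H7 breaks and C2-O6 breaks. The reacting atoms C2, O6, C7 and H7 make a ring of four atoms at the transition state.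

Now the forecast. The forecaster reasoned that a hydrogen and an oxygen would both have to bridge the same two carbons in that small ring. It reasoned that the hydrogen would thus be forced to sit between carbons kept apart by the oxygen, and that orbital overlap in the ring would be poor. The forecaster argued that the bond from the alkene carbon to its hydrogen should be a strong one to break. It thought that the methyl group might help the incoming oxygen slightly, and that C2 could accept the hydrogen with some hydridic character. To the forecaster neither effect would offer much relief, so it expected a very costly exchange. The forecaster judged that the two sides should lie close in energy, and it concluded that the transition state would therefore be central. For the hydrogen it expected a place roughly in the middle between the two carbons, with C7-H7 stretched and H7-C2 expected to be only slightly longer than that.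

The RGD1 data set reports no path followed from this saddle point at a DFT level; it assigned the saddle point to this reaction with a trained classifier. The saddle point and the energies are the set's: electronic energies at B3LYP-D3/TZVP in the gas phase, each side as the set optimised it, each molecule on its own. Ours, at B3LYP-D3(BJ)/def2-SVP on the set's geometries, are the bond orders (Wiberg, IAO basis) and the IAO charges.

Take the hydrogen to begin with. The optimised saddle point has C7-H7 at 1.47 Å at the transition state. On this breaking bond, the forecast of 1.40 Å for C7-H7 came out 0.07 Å too short, which counts as a hit. The other side of the hydrogen shows H7-C2 at 1.24 Å. The forecast of 1.45 Å for H7-C2 came out 0.21 Å too long.

The oxygen is next. Its two contacts in the ring are C7-O6 at 2.02 Å and C2-O6 at 1.64 Å.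

Lengths of different kinds of bond are awkward to set side by side, and bond orders help here. For the two bonds to hydrogen, C7-H7 has made 66% of its change in bond order, and H7-C2 has made 62% of its change in bond order. For the two bonds to oxygen, C7-O6 has made 32% of its change in bond order, and C2-O6 has made 43% of its change in bond order. Over the whole ring, the four forming and breaking bonds have made 51% of their change in bond order on average. As to where the saddle point stands between the two sides: the blind forecast that the transition state would be central holds: this is a central transition state.

Finally the energies you asked about. The products come with a reaction energy of 9.6 kcal/mol. At this level, for the separate molecules, that is more uphill than the forecaster's guess that the two sides would lie close in energy. The way back has a 73.9 kcal/mol reverse barrier above the separate products. In the forward direction the calculation gives a barrier of 83.5 kcal/mol above the separate reactants. Against that number, the blind forecast of 70.0 kcal/mol for the barrier came out 13.5 kcal/mol too low.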